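In `C[C:6]([CH:5]=[CH2:7])=[CH2:1].c1csc([CH:3]=[O:2])c1>>C[C:6]1=[CH:5][CH2:7][O:2][C@H:3](c2cccs2)[CH2:1]1`, a methyl group sits on C6, the inner diene carbon bonded to the methylene end C1, while C5, the other inner carbon, carries one hydrogen and is bonded to the methylene end C7. The carbonyl carbon C3 carries one hydrogen and a thiophene ring, attached through the ring carbon next to sulfur. As drawn, from left to right, this step is a hetero-Diels-Alder reaction of a diene with a heterodienophile. The left side holds two molecules: the diene `[CH2:7]=[CH:5][C:6](=[CH2:1])C`, with its double bonds C1-C6 and C5-C7, and the aldehyde `[O:2]=[CH:3]c1cccs1`, with its double bond C3-O2. The right side holds one molecule, `C[C:6]1=[CH:5][CH2:7][O:2][C@H:3](c2cccs2)[CH2:1]1`, built on a six-membered ring of five carbons and one oxygen. Two bonds are new on the product side. C1-C3 forms between a methylene end of the diene and the carbonyl carbon. C7-O2 forms between the other methylene end and the carbonyl oxygen. C3-O2 drops to a single bond. C1-C6 drops to a single bond. C5-C7 drops to a single bond. C6-C5 rises to a double bond, the one double bond of the new ring. In the product as drawn, C3 is a stereocentre, bonded to O2, C1, the thiophene ring and hydrogen. One set of geometries, optimised at B3LYP-D3(BJ)/def2-SVP, serves both levels; by reaction energy is meant the difference between the separate, relaxed molecules of the two sides; the energies are electronic, in the gas phase. This step's reaction energy is -22.0 kcal/mol at B3LYP-D3(BJ)/def2-SVP and -14.4 kcal/mol at B3LYP-D3(BJ)/def2-TZVP: a shift of +7.6 kcal/mol. In this class, with 648 steps counted, the median shift is +6.6 kcal/mol, with eight of ten between +4.2 kcal/mol and +7.8 kcal/mol; among those counted, this step lies inside that span. Given a further step of the class, add 6.6 kcal/mol to the value at B3LYP-D3(BJ)/def2-SVP, and the result estimates that step's reaction energy at B3LYP-D3(BJ)/def2-TZVP; 2.4 kcal/mol is the margin, that span's farthest reach from its median; what the margin covers is the shift's spread among the counted steps, not the error of either level. This step by the rule: -22.0 kcal/mol plus 6.6 kcal/mol comes to -15.4 kcal/mol; the value computed at B3LYP-D3(BJ)/def2-TZVP is -14.4 kcal/mol; the two values lie 1.0 kcal/mol apart, inside the margin. B3LYP-D3(BJ)/def2-TZVP puts this step's reaction energy too high: on the same geometries ωB97M-V/def2-TZVP gives -23.0 kcal/mol.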